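`CC[c:2]1o[cH:7][cH:3][cH:9]1.C[N:8]=[O:6]`

Student: When a furan with an ethyl group meets a nitroso compound, which bonds change, and how high is the barrier?

Tutor: Take it slowly, and start with the ring of six reacting atoms at the saddle point, C2, C9, C3, C7, O6 and N8, in this reaction: `CC[c:2]1o[cH:7][cH:3][cH:9]1.C[N:8]=[O:6]>>CC[C@:2]12O[C@H:7]([CH:3]=[CH:9]1)[O:6][N:8]2C`. As drawn, from left to right, this step is a hetero-Diels-Alder reaction of a diene with a heterodienophile. The diene, `CC[c:2]1[cH:9][cH:3][cH:7]o1`, is a furan, a ring of four carbons and one oxygen. C2 stands next to the ring oxygen and bears the ethyl group; C7 stands on the other side of that oxygen and bears a hydrogen. C9 and C3 link these two carbons, each with its hydrogen. The heterodienophile, `C[N:8]=[O:6]`, is nitrosomethane: N8 bears a methyl group and is double-bonded to O6. The transition state is exo, with that methyl group as the reference. Two bonds form: C2-N8 forms at the ethyl-bearing carbon, and C7-O6 forms at the carbon with the hydrogen. C9-C3 rises to a double bond. C2-C9 drops to a single bond, C3-C7 drops to a single bond, and N8-O6 drops to a single bond. In the product, `CC[C@:2]12[CH:9]=[CH:3][C@H:7]([O:6][N:8]1C)O2`, the old ring oxygen bridges C2 and C7; C2 now bears N8 as well as the ethyl group, and C7 bears O6 as well as its hydrogen.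

In this class two molecules meet at the saddle point; level, geometries and harmonic frequencies: B3LYP-D3(BJ)/def2-SVP, gas phase; both barriers count from the separated molecules. To the electronic barrier is added the change in zero-point energy, the energy that a molecule's vibrations keep even at absolute zero. In electronic energy the barrier is 16.6 kcal/mol, with zero-point energy 18.4 kcal/mol: this step's correction comes to +1.8 kcal/mol. 630 of this class's steps give a median correction of +2.0 kcal/mol; their middle four fifths span +1.4 kcal/mol to +2.5 kcal/mol; the step told here lies inside that range. With only the electronic barrier of a further step in hand: add 2.0 kcal/mol, keep 0.6 kcal/mol as margin; at least four of five counted steps lay inside. Checked on this step itself: 18.6 kcal/mol from the rule, 18.4 kcal/mol from the calculation, a distance of 0.2 kcal/mol, inside the margin.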